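Which bonds have to be made and broken in `CO/[CH:6]=[CH:8]/[CH2:9][B:1](OC)OC.FC[CH:3]=[O:7]>>CO[C@@H:6]([CH:8]=[CH2:9])[C@@H:3](CF)[O:7][B:1](OC)OC`?

The step drawn here, read from left to right, is an allylboration of an aldehyde.

C6-C3 and B1-O7 are the new bonds on the product side, and C9-B1 is gone. Those three are the whole of the drawn change in connectivity, between atoms of two molecules that end up as one.

What are the two molecules on the left? The boron compound has B1 carrying two methoxy groups and the methylene carbon C9. C9 is joined to C8, and C8 is double-bonded to C6, which bears a hydrogen and a methoxy group; that methoxy group and C9 stand trans across the double bond. The other molecule is fluoroacetaldehyde: C3 carries a hydrogen and a fluoromethyl group and is double-bonded to O7.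

What stands on the right? It is a single molecule, a borate ester, with O7 as the third oxygen on B1. C3 now carries O7, its hydrogen, its fluoromethyl group and C6. C6 carries its methoxy group, its hydrogen, C3 and C8. O7-C3 drops to a single bond, C6-C8 drops to a single bond, and C8-C9 rises to a double bond, which leaves C9 as a terminal methylene. C3 and C6 are both stereocentres, each with its configuration as drawn.

By reaction energy is meant the difference between the separate, relaxed molecules of the two sides; both levels are run on one set of geometries, from B3LYP-D3(BJ)/def2-SVP; the comparison is of electronic energies in the gas phase.

From B3LYP-D3(BJ)/def2-SVP to B3LYP-D3(BJ)/def2-TZVP this step's reaction energy goes from -47.2 kcal/mol to -40.6 kcal/mol; the shift is +6.6 kcal/mol.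

For this class (98 counted steps), shifts run from +5.1 kcal/mol to +6.9 kcal/mol in eight cases of ten, with a median of +6.1 kcal/mol; among those counted, this step lies inside that span.

Given a further step of the class, the estimate of the reaction energy at B3LYP-D3(BJ)/def2-TZVP is the value at B3LYP-D3(BJ)/def2-SVP plus 6.1 kcal/mol, allowing 1.0 kcal/mol (how far the span above reaches from its median); the margin tells how well the one level can stand in for the other in this class, not how accurate either is.

This step by the rule: -47.2 kcal/mol plus 6.1 kcal/mol comes to -41.1 kcal/mol, against -40.6 kcal/mol at B3LYP-D3(BJ)/def2-TZVP; 0.5 kcal/mol apart, inside the margin.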